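Exam question: trace the step `C[C:3]#[N+:5][N-:1]c1ccc(C#N)cc1.FC(F)(F)[N:6]=[CH2:8]>>C[C:3]1=[N:5][N:1](c2ccc(C#N)cc2)[CH2:8][N:6]1C(F)(F)F` from its reactant end to its product end, and say where the transition state lies and how the bonds change.

At the reactant end of the path the bonds are those drawn on the left. One molecule, `C[C:3]#[N+:5][N-:1]c1ccc(C#N)cc1`, has a methyl group on C3, and C3 is triple-bonded to N5, which carries a formal positive charge. N5 is joined to N1, which carries a formal negative charge and a benzene ring with a cyano group in the para position. The other molecule, `[CH2:8]=[N:6]C(F)(F)F`, has a trifluoromethyl group on N6, and N6 is double-bonded to C8, the methylene end.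

The step drawn here, read from left to right, is a 1,3-dipolar cycloaddition of a nitrile imine to an imine.

The product, `C[C:3]1=[N:5][N:1](c2ccc(C#N)cc2)[CH2:8][N:6]1C(F)(F)F`, holds a five-membered ring. Going round it, the atoms are C3, N5, N1, C8 and N6. Two bonds form: C3-N6 joins the carbon bearing the methyl group to the nitrogen bearing the trifluoromethyl group, and N1-C8 joins the nitrogen bearing the benzene ring to the methylene end. C3-N5 drops to a double bond, and N6-C8 drops to a single bond. In the ring the methyl group stays on C3, the benzene ring on N1 and the trifluoromethyl group on N6. Two matters are open: the place of the transition state on the path, and the order in which the bond changes run.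

To put numbers on the path, unless something else is named, an energy here is an electronic energy at B3LYP-D3(BJ)/def2-SVP in the gas phase and a barrier is counted from the complex of the two partners. Likewise, the bond orders are of Wiberg's kind, in the IAO basis.

The atoms to look at are C3 and N6, and N1 and C8, the two pairs that are to be bonded. In the calculation, at 3% of the stretch of the path in which the bonds change, the electronic energy at B3LYP-D3(BJ)/def2-SVP in the gas phase is 2.5 kcal/mol above the complex of the two partners, with C3-N6 at 2.76 Å (bond order 0.03), N1-C8 at 2.51 Å (0.10).

Where does the transition state lie? The transition state lies at 37% of the stretch of the path in which the bonds change.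

How high is the path at that point? The computed answer is a 5.8 kcal/mol barrier in electronic energy above the complex of the two partners at B3LYP-D3(BJ)/def2-SVP in the gas phase, alongside a 6.6 kcal/mol barrier in electronic energy above the complex of the two partners at ωB97M-V/def2-TZVP//B3LYP-D3(BJ)/def2-SVP in the gas phase.

How far have the bond changes come at the transition state? Judged by how far the bond changes have come at the transition state, 24% on average (under 40% early, over 60% late), the transition state is early; the per cent of the stretch says where it lies on the way, which is another measure.

Do C3-N6 and N1-C8 change together or one after the other? Along the path N1-C8 and C3-N6 change together. Along the path the bonds change in one stage.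

Turn again to C3-N6 and N1-C8: at 97% of the stretch of the path in which the bonds change, the electronic energy at B3LYP-D3(BJ)/def2-SVP in the gas phase is 39.4 kcal/mol below the complex of the two partners, with C3-N6 at 1.48 Å (bond order 0.96), N1-C8 at 1.50 Å (0.94).

In the calculation, the path goes on beyond the point at 97% of that stretch: the energy there is still 13.0 kcal/mol above the minimum at the product end of the path. For the step the calculation gives a -52.4 kcal/mol reaction energy in electronic energy between the minima at the two ends of the path at B3LYP-D3(BJ)/def2-SVP in the gas phase.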